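`COc1cccc(/[N:2]=[CH:6]/[CH:7]=[CH:3]\[O:5][C:9](C)=O)c1`

N2-C9 has to be made and O5-C9 has to be broken in the reaction `COc1cccc(/[N:2]=[CH:6]/[CH:7]=[CH:3]\[O:5][C:9](C)=O)c1>>COc1cccc([N:2](/[CH:6]=[CH:7]\[CH:3]=[O:5])[C:9](C)=O)c1`. The step drawn here, read from left to right, is a 1,5-shift of an acyl group from oxygen to nitrogen. The reactant is a neutral, open-chain molecule with two functions joined through C6 and C7: an imine and an enol acetate. N2 carries a benzene ring and stands doubly bonded to C6; on that six-membered ring, a methoxy group occupies the position meta to N2. C6 bears one hydrogen and is singly bonded to C7. C7 and C3 share a carbon-carbon double bond, each of them with one hydrogen, and across this double bond C6 and O5 are drawn cis. O5 links C3 to C9, the carbonyl carbon of the acetyl group, which also bears a methyl group and a carbonyl oxygen that carries no label. The reacting chain runs N2, C6, C7, C3, O5, with C9 on its oxygen end. The acetyl group is the one that travels: C9 leaves O5 and attaches to N2, with its methyl group and carbonyl oxygen unchanged. One bond forms and one breaks, and the four bonds of the chain between N2 and O5 change order. N2-C6 drops to a single bond, C6-C7 rises to a double bond, C7-C3 drops to a single bond and C3-O5 rises to a double bond. In the product, N2 is an amide nitrogen bearing the aryl ring, C9 of the acetyl group and C6; C3 is now an aldehyde carbon with its hydrogen and a double bond to O5, and N2 and C3 stand cis across the new C6-C7 double bond. Gas phase, electronic energies, barriers from the reactant at its lowest located minimum; the geometries come from B3LYP-D3(BJ)/def2-SVP. This step's barrier is 12.0 kcal/mol at B3LYP-D3(BJ)/def2-SVP and 14.7 kcal/mol at ωB97M-V/def2-TZVP: it moves by +2.7 kcal/mol. Its class, 96 steps computed alike, has a median of +2.3 kcal/mol for that change, with eight of ten from +1.2 kcal/mol to +3.1 kcal/mol: this step lies inside that span. For a next step of this class computed alike: add the class's median to the barrier at B3LYP-D3(BJ)/def2-SVP and allow for 1.1 kcal/mol: in eight of ten or more of these steps the sum lay that near the barrier at ωB97M-V/def2-TZVP. For this step the sum is 14.3 kcal/mol and the barrier at ωB97M-V/def2-TZVP 14.7 kcal/mol: 0.4 kcal/mol apart, within the allowance; taken as it is, the barrier at B3LYP-D3(BJ)/def2-SVP misses that at ωB97M-V/def2-TZVP by 2.7 kcal/mol; this step is one of the 96 steps counted.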